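The forecaster saw two drawn molecules, the product, the list of bonds that change, and the name of the method. It saw no length, no energy and no bond order. The whole reaction as drawn is `Br[c:5]1o[cH:2][cH:1][cH:9]1.C=C[CH:6]=[O:3]>>C=C[C@H:6]1[C@@H:2]2O[C@@:5](Br)([CH:9]=[CH:1]2)[O:3]1`.

What do the drawings alone say? Partner A is `Br[c:5]1[cH:9][cH:1][cH:2]o1`, which bears C1, C2, C5 and C9, and partner B is `C=C[CH:6]=[O:3]`, which bears O3 and C6. The first molecule is a five-membered ring with one oxygen atom, and bromine stands on C5, next to that oxygen. The second molecule carries a vinyl group on C6. In the product C2-C6 is a new bond and C5-O3 is a new bond. The reacting atoms form a ring of six at the transition state, and the arrangement is endo.

How did the forecaster reason toward the two lengths? The forecaster reasoned that C6 should act as the electrophilic end and C2 as the nucleophilic end. It therefore expected the carbon-carbon contact to be the closer of the two at the transition state. The forecaster argued that positive charge on C5 would be stabilised by the ring oxygen and by the lone pairs of bromine, so that the carbon-oxygen contact could stay long.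

How did it come to a barrier and to the look of the transition state? The forecaster thought that the ring of the first molecule would give up its special stabilisation, and that a conjugated carbonyl group should be a poor partner for this kind of ring closure. From these two points it expected a climb above that of an ordinary all-carbon case. The forecaster judged that one close contact, one long contact and a product expected to lie above the starting molecules should put the transition state midway.

Now the geometry of the saddle point. The optimised structure has C2-C6 measuring 1.88 Å at the transition state. On this carbon-carbon distance, the forecast of 2.02 Å for C2-C6 is 0.14 Å longer than the calculated value and counts as a hit.

The other new contact comes next. The same structure shows C5-O3 measuring 1.95 Å. The forecast of 2.45 Å for C5-O3 is 0.50 Å longer than the calculated value.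

Is this a true saddle point, and what moves in it? The vibrational analysis finds a single imaginary frequency of 548i cm-1. Within that mode, C2-C6 makes up 60% of the stretching of the two forming bonds in the imaginary mode, and C5-O3 makes up 40% of the stretching of the two forming bonds in the imaginary mode.

How high is the climb? A word on conventions is needed here: barriers are counted from the separated molecules; unless something else is named they are given in electronic energy, in the gas phase, at B3LYP-D3(BJ)/def2-SVP. In the calculation, the 30.2 kcal/mol of electronic energy to distort partner A, the 18.9 kcal/mol of electronic energy to distort partner B and the electronic interaction energy of -23.4 kcal/mol between them add up to the barrier of 25.7 kcal/mol in electronic energy above the separated molecules at B3LYP-D3(BJ)/def2-SVP in the gas phase. As for the height, the blind forecast of 31.0 kcal/mol for the barrier in electronic energy above the separated molecules at B3LYP-D3(BJ)/def2-SVP in the gas phase lies 5.3 kcal/mol over the calculated value.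

Where does the product lie? The calculation arrives at a reaction energy in electronic energy between the separate, relaxed molecules of the two sides at B3LYP-D3(BJ)/def2-SVP in the gas phase that comes to 8.1 kcal/mol.

How far have the bonds come at the saddle point? For what follows, bond orders are Wiberg bond orders in the IAO basis and charges are IAO charges. Bond by bond, C2-C6 has made 62% of its change in bond order at the transition state, and C5-O3 has made 42% of its change in bond order. Across the pair, the two forming bonds have made 52% of their change in bond order on average. Along with this goes a synchronicity of 0.81 at the transition state. On the position of the saddle point along the path, the blind forecast that the transition state would be central holds: the transition state is central.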